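The reactant `N[c:6]1[n:8][cH:7][c:3](N)[nH:9]1` is a five-membered ring of three carbons and two nitrogens. C6 lies between N8 and N9 and bears an amino group; C3 lies between C7 and N9 and bears the other amino group. N9 carries the ring hydrogen, and C7, the only ring carbon with a hydrogen, joins C3 to N8. The product `[H]/[N:9]=[C:3](\N)[CH:7]1[N:8]=[C:6]1N` keeps every atom and both amino groups but has a three-membered ring made of C6, C7 and N8. Reading one drawing against the other, C6-C7 forms and N9-C6 breaks. C3-C7, drawn inside the conjugated ring of the reactant, drops to a single bond that ties the small ring to the side chain. N9-C3 rises to a double bond, so that C3 with its amino group and N9 with its hydrogen become an amidine unit outside the ring. At the saddle point four of the five labelled atoms form a ring, and one of the changing bonds lies outside it.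

The drawings give no energies. How high is the barrier for this contraction, and how much does the number depend on the level chosen for the energy? The saddle point and the minima on both sides were optimised at B3LYP-D3(BJ)/def2-SVP, and every other level is a single point on those structures. For the convention, what follows is electronic energy at B3LYP-D3(BJ)/def2-SVP in the gas phase wherever nothing else is named, with each barrier counted from the minimum at the reactant end of the path. The step then has a 79.5 kcal/mol barrier in electronic energy above the minimum at the reactant end of the path at B3LYP-D3(BJ)/def2-SVP in the gas phase. The product side is described by a reaction energy in electronic energy between the minima at the two ends of the path at B3LYP-D3(BJ)/def2-SVP in the gas phase that comes to 39.1 kcal/mol.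

The nearest level by name leaves out the dispersion term and yields a 79.6 kcal/mol barrier in electronic energy above the minimum at the reactant end of the path at B3LYP/def2-SVP//B3LYP-D3(BJ)/def2-SVP in the gas phase. As for that term, at B3LYP-D3(BJ)/def2-SVP, in electronic energy, the D3(BJ) dispersion term moves the barrier, counted from the minimum at the reactant end of the path, by 0.2 kcal/mol, which counts as about the same. The next level in the series gives an 80.2 kcal/mol barrier in electronic energy above the minimum at the reactant end of the path at M06-2X/def2-TZVP//B3LYP-D3(BJ)/def2-SVP in the gas phase. For the product side it gives a reaction energy in electronic energy between the minima at the two ends of the path at M06-2X/def2-TZVP//B3LYP-D3(BJ)/def2-SVP in the gas phase that comes to 36.7 kcal/mol. In the comparison of barriers, set against B3LYP-D3(BJ)/def2-SVP, M06-2X/def2-TZVP//B3LYP-D3(BJ)/def2-SVP moves the barrier, counted from the minimum at the reactant end of the path, by 0.7 kcal/mol, which counts as about the same, both in electronic energy in the gas phase. The remaining level returns a 79.6 kcal/mol barrier in electronic energy above the minimum at the reactant end of the path at ωB97M-V/def2-TZVP//B3LYP-D3(BJ)/def2-SVP in the gas phase. It comes with a reaction energy in electronic energy between the minima at the two ends of the path at ωB97M-V/def2-TZVP//B3LYP-D3(BJ)/def2-SVP in the gas phase that comes to 37.2 kcal/mol. For this barrier, set against B3LYP-D3(BJ)/def2-SVP, ωB97M-V/def2-TZVP//B3LYP-D3(BJ)/def2-SVP moves the barrier, counted from the minimum at the reactant end of the path, by 0.2 kcal/mol, which counts as about the same, both in electronic energy in the gas phase.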